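Look at the groups around the reacting atoms in `CC[C:7](=O)[O:8]/[C:4](C)=[N:5]/c1cccc(F)c1>>CC[C:7](=O)[N:5](c1cccc(F)c1)[C:4](C)=[O:8]`. On the left, C7 carries an ethyl group and a carbonyl oxygen, and O8 links it to C4. C4 carries a methyl group and is double-bonded to N5. N5 carries a fluorophenyl ring, the one group on that atom as drawn besides C4.

On the right, N5 holds three groups: the ring, the acetyl group built on C4 and the propanoyl group built on C7. The ethyl group and carbonyl oxygen stay on C7, and the methyl group stays on C4. So N5-C7 forms and O8-C7 breaks. C4-O8 rises to a double bond, and C4-N5 drops to a single bond.

As drawn, from left to right, this step is a Mumm rearrangement.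

How high is the saddle point between these two structures? And what number stands for it once the kind of energy is named? Each question needs a stated convention.

The setting, unless another is named: electronic energy, ωB97M-V/def2-TZVP//B3LYP-D3(BJ)/def2-SVP, the gas phase, with a barrier measured from the reactant at its lowest located minimum.

The climb to the saddle point in this setting comes out as a 20.0 kcal/mol barrier at ωB97M-V/def2-TZVP//B3LYP-D3(BJ)/def2-SVP in the gas phase, in electronic energy, above the reactant at its lowest located minimum.

What does the zero-point energy do to that figure? With it included, the calculation places the step at a 19.5 kcal/mol barrier at ωB97M-V/def2-TZVP//B3LYP-D3(BJ)/def2-SVP in the gas phase, in electronic energy with zero-point energy, above the reactant at its lowest located minimum.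

The next kind is enthalpy. Here the step shows a 19.1 kcal/mol barrier at ωB97M-V/def2-TZVP//B3LYP-D3(BJ)/def2-SVP in the gas phase, in enthalpy, above the reactant at its lowest located minimum.

The free energy of activation is the gap in free energy between the transition state and the reactant, the quantity that enters a rate constant. The harmonic treatment gives this step a 21.2 kcal/mol barrier at ωB97M-V/def2-TZVP//B3LYP-D3(BJ)/def2-SVP in the gas phase, in free energy (harmonic, 1 atm), above the reactant at its lowest located minimum.

How do the low modes enter? Treated after Grimme, they give a 20.3 kcal/mol barrier at ωB97M-V/def2-TZVP//B3LYP-D3(BJ)/def2-SVP in the gas phase, in free energy (low modes after Grimme, 1 atm), above the reactant at its lowest located minimum.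

What remains is the standard state. The harmonic route now gives a 21.2 kcal/mol barrier at ωB97M-V/def2-TZVP//B3LYP-D3(BJ)/def2-SVP in the gas phase, in free energy (harmonic, 1 M), above the reactant at its lowest located minimum. The route through the low modes gives a 20.3 kcal/mol barrier at ωB97M-V/def2-TZVP//B3LYP-D3(BJ)/def2-SVP in the gas phase, in free energy (low modes after Grimme, 1 M), above the reactant at its lowest located minimum.

Where does the step lead, once the acyl group stands on N5?

The path has a reaction energy of -14.8 kcal/mol at B3LYP-D3(BJ)/def2-SVP in the gas phase, in electronic energy, between the minima at the two ends of the path.

The step shows a reaction energy of -12.9 kcal/mol at ωB97M-V/def2-TZVP//B3LYP-D3(BJ)/def2-SVP in the gas phase, in electronic energy, between the minima at the two ends of the path.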